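Two ketones, one methanol. Start with the drawing of the isobutyl member: `[CH3:3][OH:5].COC[C:9](CC(C)C)=[O:4]>>[CH2:3]=[O:5].COC[C@H:9](CC(C)C)[OH:4]`. The methanol `[CH3:3][OH:5]` carries H3 on C3 and H5 on O5. The ketone `COC[C:9](=[O:4])CC(C)C` has O4 double-bonded to C9, a methoxymethyl arm on one side of C9 and the isobutyl group on the other. The cyclopentyl member uses `COCC(=O)C1CCCC1` in its place, and the methoxymethyl arm and the methanol stay as they are.

What the drawing demands: H3-C9 forms, H5-O4 forms, H3-C3 breaks, O5-H5 breaks. C3-O5 rises to a double bond and C9-O4 drops to a single bond. C3 and O5 leave as formaldehyde, `C=O`, and the ketones end as the alcohols `COC[C@@H](O)CC(C)C` and `COC[C@H](O)C1CCCC1`.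

The one change sits on C9, an atom that gains a bond. In the isobutyl member a methylene is bound to C9 and the branching carbon stands next to that methylene. In the cyclopentyl member the branching carbon is a ring carbon, bound to C9 directly.

From these structures the forecaster reasoned that both alkyl groups would release electrons to the carbonyl to the same extent. It thought that the difference would come down to how much room C9 would have as it went from trigonal to tetrahedral. The forecaster expected the two ring methylenes of the cyclopentyl group to push against the incoming methanol and the methoxymethyl arm. The forecaster expected the plain methylene of the isobutyl group to leave the methanol a freer approach. The forecaster concluded that the isobutyl ketone would have the lower barrier, and that a gap would separate the two.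

The level is ωB97M-V/def2-TZVP//B3LYP-D3(BJ)/def2-SVP in the gas phase and the energies are given in electronic energy, unless something else is named; a barrier is counted from the separated molecules. On the order of the two barriers, the blind forecast that the isobutyl member would have the lower barrier does not hold: the barrier in electronic energy above the separated molecules at ωB97M-V/def2-TZVP//B3LYP-D3(BJ)/def2-SVP in the gas phase for the cyclopentyl member, 30.0 kcal/mol, is lower than that for the isobutyl member, 31.3 kcal/mol. The blind forecast of 1.5 kcal/mol for the gap by which the isobutyl member would lie below the other, both barriers taken in electronic energy above the separated molecules at ωB97M-V/def2-TZVP//B3LYP-D3(BJ)/def2-SVP in the gas phase, came out 2.8 kcal/mol too large. Going from one member to the other, the barrier in electronic energy above the separated molecules at ωB97M-V/def2-TZVP//B3LYP-D3(BJ)/def2-SVP in the gas phase of the cyclopentyl member lies 1.3 kcal/mol below that of the isobutyl member.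

The transition states next. Charges are IAO charges and bond orders are Wiberg bond orders in the IAO basis, at B3LYP-D3(BJ)/def2-SVP. The transition state is central in both members. Start with H3, the hydrogen headed for C9: at the transition state of the isobutyl member, H3-C3 and H3-C9 are about equally far along, and H3-C3 and H3-C9 are about equally far along at the transition state of the cyclopentyl member. Then H5, the hydrogen headed for O4: at the transition state of the isobutyl member, H5-O4 and O5-H5 are about equally far along, and H5-O4 and O5-H5 are about equally far along at the transition state of the cyclopentyl member. Setting the two saddle points side by side, the two members are about the same in the mean share of their change in bond order that the four forming and breaking bonds have made, the charge on H3, the charge on C3, the charge on O5, the charge on H5, the charge on C9, the charge on O4 and the synchronicity, all at the transition state.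

Now the end of the step, where the reaction energy in electronic energy between the separate, relaxed molecules of the two sides at ωB97M-V/def2-TZVP//B3LYP-D3(BJ)/def2-SVP in the gas phase for the isobutyl member, 6.5 kcal/mol, and that for the cyclopentyl member, 6.2 kcal/mol, are about the same. One last look at the barriers: the barrier in electronic energy above the separated molecules at B3LYP-D3(BJ)/def2-SVP in the gas phase for the isobutyl member, 22.3 kcal/mol, is higher than that for the cyclopentyl member, 20.7 kcal/mol.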